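Question: for the step `[H]/N=[CH:1]/[C:4](N)(C=O)[C-:3]=[NH2+:6]>>[H]/N=[CH:1]/[C:3]([NH2:6])=[C:4](\N)C=O`, what would a reader of the drawn structures alone say about the barrier, the two changing bond lengths and the position of the transition state, and what does the calculation give?

The forecaster thought at once of a shift of one carbon between two neighbouring carbons. The drawn structures carry that reading. In the reactant `[H]/N=[CH:1]/[C:4](N)(C=O)[C-:3]=[NH2+:6]`, C1 is the carbon of the imine group and is bonded to C4, which also bears an amino group, an aldehyde group and C3. C3 carries a formal negative charge and is drawn with a double bond to N6, which carries the formal positive charge. In the product `[H]/N=[CH:1]/[C:3]([NH2:6])=[C:4](\N)C=O`, C1 is bonded to C3. So C3-C1 forms and C4-C1 breaks, and the three carbons make up the three-membered ring of the transition state. In the drawing C3-N6 drops to a single bond and C3-C4 rises to a double bond, and both formal charges are gone.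

The forecaster pictured C3 as a carbene centre fed by the lone pair of N6. It reasoned that such a centre would accept a migrating group that bridges the two carbons. The forecaster argued that the unsaturated migrating carbon should move with greater ease than a saturated one would. It expected a strong driving force from the loss of the formal charges and from the new conjugated double bond. The forecaster held that donation from N6 would fill the orbital that has to receive C1, so that the shift should be slowed. On balance it expected a barrier of middling height. The forecaster reasoned that a step with such a driving force should have a transition state close to the reactant. It therefore guessed that the breaking bond would be stretched only in part and that the forming bond would still be long.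

Now the geometry of the calculation. The path starts with C4-C1 measuring 1.54 Å at the reactant end of the path and ends with C3-C1 measuring 1.46 Å at the product end of the path. At the saddle point the calculation gives C3-C1 at 1.84 Å and C4-C1 at 1.80 Å at the transition state. For what comes next, charges are IAO charges and bond orders are Wiberg bond orders in the IAO basis, at B3LYP-D3(BJ)/def2-SVP. The bridging carbon is held by a C3-C1 bond order of 0.48 at the transition state and a C4-C1 bond order of 0.53. As for the progress of the migration, the two forming and breaking bonds have made 42% of their change in bond order on average. The calculation also gives a synchronicity of 0.98 at the transition state, and along the path the bonds change in one stage. The two flanking bonds show a C3-N6 bond order of 1.40 at the transition state and a C3-C4 bond order of 1.13. The receiving carbon has a charge of -0.13 e on C3 at the reactant end of the path and a charge of -0.12 e on C3 at the transition state.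

The energies need a convention: unless something else is named, an energy here is an electronic energy at ωB97M-V/def2-TZVP on geometries from B3LYP-D3(BJ)/def2-SVP in the gas phase, and a barrier is counted from the minimum at the reactant end of the path. The calculation gives a 21.2 kcal/mol barrier in electronic energy above the minimum at the reactant end of the path at ωB97M-V/def2-TZVP//B3LYP-D3(BJ)/def2-SVP in the gas phase. For the whole step it gives a reaction energy of -48.0 kcal/mol in electronic energy between the minima at the two ends of the path at ωB97M-V/def2-TZVP//B3LYP-D3(BJ)/def2-SVP in the gas phase.

The verdicts come item by item. On the height of the climb, the blind forecast of 18.0 kcal/mol for the barrier in electronic energy above the minimum at the reactant end of the path at ωB97M-V/def2-TZVP//B3LYP-D3(BJ)/def2-SVP in the gas phase came out 3.2 kcal/mol too low. On the bond being made, the blind forecast of 2.15 Å for C3-C1 at the transition state came out 0.31 Å too long. On the bond being given up, the forecast of 1.80 Å for C4-C1 came out exactly right, which counts as a hit. On the place of the saddle point along the path, the blind forecast that the transition state would be early does not hold: the saddle point is central.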